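In `c1ccc([N-:8][N+:2]#[CH:9])cc1.C[C@H](C(F)(F)F)[CH:5]=[O:6]>>C[C@H](C(F)(F)F)[C@@H:5]1[N:8](c2ccccc2)[N:2]=[CH:9][O:6]1`, the left-hand molecule carries a phenyl group on N8 and a hydrogen on C9, and the aldehyde carries on C5 a hydrogen and a carbon that bears a methyl group, a trifluoromethyl group and a hydrogen. As drawn, from left to right, this step is a 1,3-dipolar cycloaddition of a nitrile imine to a carbonyl group. The nitrile imine presents a chain of three atoms, C9, N2 and N8. C9 is a terminal carbon joined to N2 by a triple bond, N2 bears the formal positive charge, and N8 bears the formal negative charge. The carbonyl group supplies the other two reacting atoms, C5 and O6, joined by a double bond. The trifluoromethyl group stands on the carbon next to C5, one atom removed from the reacting centre. Each end of the chain meets one end of the carbonyl group: C9-O6 forms at the terminal carbon, and N8-C5 forms at the negatively charged nitrogen. In the same step O6-C5 drops to a single bond and C9-N2 drops to a double bond. The product is a neutral five-membered ring of O6, C9, N2, N8 and C5. Its C5 is a new stereocentre bearing O6, N8, a hydrogen and the side chain, and its C9 bears O6 and a hydrogen beside the double bond to N2. Geometries from B3LYP-D3(BJ)/def2-SVP; on them electronic energies in the gas phase, barriers from the separated molecules. This step's barrier is 9.5 kcal/mol at B3LYP/def2-SVP and 2.2 kcal/mol at B3LYP-D3(BJ)/def2-SVP: it moves by -7.3 kcal/mol. The median move among 60 steps of its class computed alike is -7.0 kcal/mol; the middle eight tenths reach from -8.6 kcal/mol to -4.9 kcal/mol: this step lies inside that span. For a next step computed alike, put the B3LYP-D3(BJ)/def2-SVP barrier at the B3LYP/def2-SVP barrier plus the class's median, allowance 2.1 kcal/mol: it held in eight of ten or more of these steps. This step itself: 9.5 kcal/mol at B3LYP/def2-SVP against 2.2 kcal/mol at B3LYP-D3(BJ)/def2-SVP, 7.3 kcal/mol apart; with the median added 2.5 kcal/mol, 0.3 kcal/mol apart: within the allowance. This step does not belong to the 60 steps counted.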